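The ring of atoms in which the bonds change belongs to this reaction: `CC[N+:9](=[CH2:4])[O-:6].CN(C)C(=O)[C:1]#[N:8]>>CC[N:9]1[CH2:4][N:8]=[C:1](C(=O)N(C)C)[O:6]1`. At the saddle point the reacting atoms form a ring of five atoms: C4, N8, C1, O6 and N9. As drawn, from left to right, this step is a 1,3-dipolar cycloaddition of a nitrone to a nitrile.

The nitrone `[CH2:4]=[N+:9]([O-:6])CC` supplies three of these atoms, in the chain C4, N9, O6. C4 is a methylene end, carrying two hydrogens and joined to N9 by a double bond. N9 carries the formal positive charge and an ethyl group. O6 is joined to N9 by a single bond, carries the formal negative charge and has no other neighbour. The nitrile `CN(C)C(=O)[C:1]#[N:8]` supplies the other two atoms, C1 and N8, joined by a triple bond. N8 is the terminal atom of the cyano group and carries no substituent. C1 is bonded to the carbonyl carbon of a dimethylamide group, which places a carbonyl group directly next to a reacting atom. The two methyl groups of that amide are on its nitrogen.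

Two bonds form in this step. C4-N8 is a new bond, joining the methylene end of the nitrone to the nitrogen of the cyano group. O6-C1 is the other new bond, joining the oxygen of the nitrone to the carbon of the cyano group. No bond breaks as drawn. C4-N9 drops to a single bond. N8-C1 goes from a triple bond to a double bond. N9-O6 is drawn as a single bond on both sides of the arrow.

The product `CC[N:9]1[CH2:4][N:8]=[C:1](C(=O)N(C)C)[O:6]1` is a closed ring with the sequence N9, C4, N8, C1, O6 and back to N9. It carries no formal charges. N9 keeps its ethyl group and is bonded to C4 and O6. C4 is a methylene group between N9 and N8. C1 keeps the dimethylamide group, with a double bond to N8 and a single bond to O6. The two substituents of the ring are therefore on N9 and C1, the two neighbours of O6.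

At B3LYP-D3(BJ)/def2-SVP in the gas phase: electronic energies, counted from the complex of the two partners; a bond's progress is the share made of its change in Wiberg bond order between the path's two ends. 18.2 kcal/mol is the barrier, -14.2 kcal/mol the reaction energy. The saddle point has C4-N8 at 1.97 Å (bond order 0.45) and O6-C1 at 1.90 Å (bond order 0.42). 41%: so far, on the mean, the two forming bonds have come at the saddle point; over 57 steps of the class, computed alike, the median is 40%, and the middle eight tenths run from 36% to 42%: this step lies at the upper edge of that span, within a point of its end. Cut in two at their median reaction energy, -16.6 kcal/mol, these steps part so: the more downhill half has its saddle points at a median of 39%, the other half at 41%: in this class the bonds have come less far at the saddle points of the more downhill steps; this step is of the less downhill half. Beside two other classes computed alike, from the most downhill on, each with its median reaction energy and the median of how far the bonds have come at its saddle points: a 1,3-dipolar cycloaddition of a nitrile imine to a carbonyl group, 54 steps: -42.9 kcal/mol, 26%; this step's class, 57 steps: -16.6 kcal/mol, 40%; a [1,5]-sigmatropic shift of an acyl group around a cyclopentadiene ring, 138 steps: -1.4 kcal/mol, 50%. A next step of this step's class has 4 points to allow for around the class's median: eight of ten or more of its steps keep within that; less far the more downhill that next step is.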